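Look at the reaction as drawn, `C[C:2]1(C#N)[CH2:7][CH2:4][CH2:1]1>>C[C:2](C#N)=[CH2:1].[CH2:4]=[CH2:7]`, and start with the groups on the reacting atoms: C2 carries a methyl group and a cyano group, and C1, C4 and C7 are methylene carbons, each with two hydrogens. The bonds that change in this step: two carbon-carbon bonds break and two carbon-carbon single bonds become double bonds; the members of its class, steps that start from one molecule, drawn from two public data sets and recomputed here, share this pattern. The sorting looks at the changing bonds and at which of them share an atom, at nothing beyond in the molecule; the members hold up to 10 non-hydrogen atoms. What is the reactant, then? It is a single molecule, a cyclobutane, its ring made of four carbons, and one ring carbon bears both substituents. How are those carbons linked? C2 is bonded to C1 and to C7, and C4 is bonded to C1 and to C7. Which bonds are lost? C2-C7 breaks and C4-C1 breaks; these are opposite sides of the ring and share no atom. And the two ring bonds that remain? C2-C1 rises to a double bond, and C7-C4 rises to a double bond. The ring is gone, and two molecules stand in its place. In `[CH2:1]=[C:2](C)C#N` the cyano group now stands on an alkene carbon, C2, with C1 as a methylene end; `[CH2:4]=[CH2:7]` is ethene, made of C4 and C7. Gas phase, electronic energies, barriers from the minimum at the reactant end of the path; the geometries come from B3LYP-D3(BJ)/def2-SVP. 88.2 kcal/mol at M06-2X/def2-TZVP, 91.8 kcal/mol at ωB97M-V/def2-TZVP: this step's barrier moves by +3.6 kcal/mol between the two. For that change the class's median is +2.1 kcal/mol over 67 steps computed alike; eight of ten lie between -0.6 kcal/mol and +3.0 kcal/mol; this step lies over the upper end of that span. A median move of +2.1 kcal/mol is less than the scatter around it: the allowance counts for more than the median; take the barrier at M06-2X/def2-TZVP of a next step computed alike and add the median of its class; the barrier at ωB97M-V/def2-TZVP should lie within 2.7 kcal/mol of that: eight of ten or more of the counted steps lay inside. Taken as it is, this step's barrier at M06-2X/def2-TZVP misses the one at ωB97M-V/def2-TZVP by 3.6 kcal/mol; with the median added it reads 90.3 kcal/mol and misses by 1.5 kcal/mol: within the allowance; the allowance is the longer of the span's two sides from the median, so a step beyond the end nearer the median can still lie within the allowance. This step is one of the 67 steps counted.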